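How high is the barrier of the step `CC(C)/[CH:9]=[S+:2]/[O-:3].C/[CH:8]=[CH:1]\c1ccoc1>>CC(C)[C@@H:9]1[S:2][O:3][C@@H:8](C)[C@H:1]1c1ccoc1`, and what does that figure depend on?

In the sulfine `CC(C)/[CH:9]=[S+:2]/[O-:3]`, C9 carries an isopropyl group and one hydrogen and is doubly bonded to S2, which carries O3. As drawn, S2 bears a formal positive charge and O3 a formal negative charge. In the alkene `C/[CH:8]=[CH:1]\c1ccoc1`, C1 carries a furan ring and C8 carries a methyl group, and these two groups stand cis on the double bond. As drawn, from left to right, this step is a 1,3-dipolar cycloaddition of a sulfine (a thiocarbonyl oxide) to an alkene. C9-C1 and O3-C8 are the two bonds that form. C1-C8 drops to a single bond, and C9-S2 drops to a single bond. The product holds a ring of five atoms: C9, S2, O3, C8 and C1. The transition state is the exo one, with the methyl group as the reference group.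

The forecaster judged the sulfine a weak dipole. The forecaster expected distortion of both partners to be only moderately costly. It thought the cis arrangement with the furyl group would add cost as the ring closes. The forecaster reasoned that two new single bonds would replace a carbon-carbon pi bond and a weak carbon-sulfur pi bond. It expected a clearly downhill step. It thought the weak sulfur-oxygen bond and the lost conjugation between furan and alkene would take a little back.

For the figures that come next, the level is ωB97M-V/def2-TZVP//B3LYP-D3(BJ)/def2-SVP in the gas phase and the energies are given in electronic energy, unless something else is named; a barrier is counted from the separated molecules. The calculation arrives at a barrier in electronic energy above the separated molecules at ωB97M-V/def2-TZVP//B3LYP-D3(BJ)/def2-SVP in the gas phase that comes to 18.4 kcal/mol. The blind forecast of 22.0 kcal/mol for the barrier in electronic energy above the separated molecules at ωB97M-V/def2-TZVP//B3LYP-D3(BJ)/def2-SVP in the gas phase lies 3.6 kcal/mol over the calculated value.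

The other starting point is the complex that the two partners form. The same saddle point has a barrier in electronic energy above the complex of the two partners at ωB97M-V/def2-TZVP//B3LYP-D3(BJ)/def2-SVP in the gas phase that comes to 25.2 kcal/mol. The two starting points can also be compared on the level that produced the geometries. Counted from the complex of the two partners the barrier in electronic energy at B3LYP-D3(BJ)/def2-SVP in the gas phase is 11.5 kcal/mol higher than counted from the separated molecules. The depth of the complex is no sharp number here: in a double-zeta basis close partners borrow each other's basis functions, and that lowers both the complex and the transition state by a few kcal/mol against the separated molecules.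

Next comes the level of theory, with the structures left as they are. On the geometries optimised at B3LYP-D3(BJ)/def2-SVP, the saddle point's and those of the minima on both sides, the barrier in electronic energy above the separated molecules in the gas phase comes to 7.2 kcal/mol at B3LYP-D3(BJ)/def2-SVP, 19.0 kcal/mol at B3LYP/6-31G(d), 6.9 kcal/mol at PBE0-D3(BJ)/def2-SVP, 12.2 kcal/mol at ωB97X-D/def2-SVP and 18.4 kcal/mol at ωB97M-V/def2-TZVP. Taking the levels one at a time, going from B3LYP-D3(BJ)/def2-SVP to ωB97X-D/def2-SVP//B3LYP-D3(BJ)/def2-SVP, in electronic energy in the gas phase, raises the barrier, counted from the separated molecules, by 5.0 kcal/mol. Next, going from B3LYP-D3(BJ)/def2-SVP to PBE0-D3(BJ)/def2-SVP//B3LYP-D3(BJ)/def2-SVP, in electronic energy in the gas phase, moves the barrier, counted from the separated molecules, by 0.3 kcal/mol, which counts as about the same. Finally, going from B3LYP-D3(BJ)/def2-SVP to B3LYP/6-31G(d)//B3LYP-D3(BJ)/def2-SVP, in electronic energy in the gas phase, raises the barrier, counted from the separated molecules, by 11.8 kcal/mol.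

Where does the step lead? The path ends with a reaction energy in electronic energy between the minima at the two ends of the path at ωB97M-V/def2-TZVP//B3LYP-D3(BJ)/def2-SVP in the gas phase that comes to -29.5 kcal/mol. The calculation also reports a reaction energy in electronic energy between the minima at the two ends of the path at B3LYP-D3(BJ)/def2-SVP in the gas phase that comes to -32.2 kcal/mol. The step further shows a reaction energy in electronic energy between the separate, relaxed molecules of the two sides at ωB97M-V/def2-TZVP//B3LYP-D3(BJ)/def2-SVP in the gas phase that comes to -36.7 kcal/mol. The blind forecast of -27.0 kcal/mol for the reaction energy in electronic energy between the separate, relaxed molecules of the two sides at ωB97M-V/def2-TZVP//B3LYP-D3(BJ)/def2-SVP in the gas phase lies 9.7 kcal/mol over the calculated value.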